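What can be trusted without a calculation is the drawing: `[CH2:8]=[O+:7][O-:2].COc1ccccc1[CH:9]=[CH2:3]>>COc1ccccc1[C@@H:9]1[CH2:8][O:7][O:2][CH2:3]1`. C9 carries an aromatic ring with a methoxy group ortho to the vinyl group, and C3 is a bare methylene end. C8 is a methylene end joined to O7, and O2 is the terminal oxygen with the formal negative charge. The step drawn here, read from left to right, is a 1,3-dipolar cycloaddition of a carbonyl oxide to an alkene. Partner A is `[CH2:8]=[O+:7][O-:2]`, which bears O2, O7 and C8, and partner B is `[CH2:3]=[CH:9]c1ccccc1OC`, which bears C3 and C9. Two bonds form, C8-C9 and O2-C3. C8-O7 and C9-C3 each drop to a single bond. The product holds a five-membered ring with two adjacent oxygens.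

What could one say from this alone? The forecaster reasoned that the negative charge on O2 would make it the nucleophilic end of partner A and send it toward C3. The forecaster thought the methoxy group would help that attack and keep the barrier low, but was probably mistaken about its helping that attack, since an ortho methoxy group is a π donor that makes C3 less electrophilic. It reasoned that the benzylic C9 could hold a partial charge while C8-C9 stayed loose. O2-C3 should therefore be further along at the transition state and the shorter of the two, and C8-C9 should still be long.

That needs testing against the geometry. The transition state at issue is the exo one. The saddle point has a single imaginary frequency of 198i cm-1, and its forming bonds come out with lengths of 2.49 Å for C8-C9 and 2.32 Å for O2-C3 at the transition state. The forecast of 2.45 Å for C8-C9 is 0.04 Å shorter than the calculated value and counts as a hit. On the oxygen end, the forecast of 2.05 Å for O2-C3 is 0.27 Å shorter than the calculated value.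

Lengths of two different bonds still leave open how far each has come. Here, by bond order is meant the Wiberg bond order in the IAO basis, by charge the IAO charge, at B3LYP-D3(BJ)/def2-SVP. The forming bonds stand at a bond order of 0.20 for C8-C9 at the transition state and a bond order of 0.21 for O2-C3. On the balance between these two, the blind forecast that O2-C3 would be further along than C8-C9 at the transition state does not hold: at the transition state, O2-C3 and C8-C9 are about equally far along. What of the two drawn double bonds? They stand at a bond order of 1.44 for C8-O7 at the transition state and a bond order of 1.66 for C9-C3. And where on the path does this point lie? The saddle point is early, and on average the two forming bonds stand at 21% of their change in bond order at the transition state.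

Which partner gives electrons? Partner B has given up 0.05 e of charge at the transition state, and partner A has taken up 0.05 e of charge at the transition state. The orbitals speak to the same question: the gap from the HOMO of partner B to the LUMO of partner A at B3LYP-D3(BJ)/def2-SVP, 3.3 eV, is smaller than the gap from the HOMO of partner A to the LUMO of partner B at B3LYP-D3(BJ)/def2-SVP, 5.7 eV.

Energies come next, and their convention has to be fixed: unless something else is named, an energy here is an electronic energy at ωB97X-D/def2-TZVP on geometries from B3LYP-D3(BJ)/def2-SVP in the gas phase, and a barrier is counted from the complex of the two partners. What does it cost to bend each partner into shape? The electronic distortion energy of partner A at B3LYP-D3(BJ)/def2-SVP in the gas phase, 3.4 kcal/mol, is larger than that of partner B, 1.6 kcal/mol. Against that cost stands an electronic interaction energy of -12.2 kcal/mol between the two distorted partners at the transition state at B3LYP-D3(BJ)/def2-SVP in the gas phase.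

How high is the climb, and does it hang on the method? On the geometries optimised at B3LYP-D3(BJ)/def2-SVP, the saddle point's and those of the minima on both sides, the barrier in electronic energy above the complex of the two partners in the gas phase comes to 2.4 kcal/mol at B3LYP-D3(BJ)/def2-SVP, 3.7 kcal/mol at B3LYP/6-31G(d), 3.0 kcal/mol at ωB97M-V/def2-TZVP, 3.9 kcal/mol at ωB97X-D/def2-SVP and 4.3 kcal/mol at ωB97X-D/def2-TZVP. The blind forecast of 6.5 kcal/mol for the barrier in electronic energy above the complex of the two partners at ωB97X-D/def2-TZVP//B3LYP-D3(BJ)/def2-SVP in the gas phase lies 2.2 kcal/mol over the calculated value. Where does the step end? The path closes with a -59.5 kcal/mol reaction energy in electronic energy between the minima at the two ends of the path at ωB97X-D/def2-TZVP//B3LYP-D3(BJ)/def2-SVP in the gas phase.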